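A: Two bonds are at stake in `C[N+:5](C)([C@@H:4](C1CC1)[CH:7]=[CH2:8])[O-:1]>>C[N:5](C)[O:1][CH2:8]/[CH:7]=[CH:4]\C1CC1`: C8-O1 forms and C4-N5 breaks.

B: What does the reactant bring to that?

A: N5 carries the positive charge and two methyl groups, and O1, bonded to N5, carries the negative charge. C4 holds N5, a three-membered carbon ring and the alkene carbon C7, and C8 is the methylene end of that alkene. The chain runs O1, N5, C4, C7, C8, so its two ends are the atoms that have to bond.

B: And the double bond?

A: C7-C4 rises to a double bond and C8-C7 drops to a single bond. In the product, O1 stands between N5 and C8, neither carries a formal charge, and the three-membered ring stays on C4. As drawn, from left to right, this step is a [2,3]-Meisenheimer rearrangement of an allylic amine oxide.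

B: Where do the structures of the path come from?

A: The saddle point and the minima on both sides were optimised at B3LYP-D3(BJ)/def2-SVP. The other two levels, B3LYP/def2-SVP and M06-2X/6-31G(d), are single points on those geometries.

B: Then the open questions. How high is the barrier above the reactant? How far does that number differ from level to level? And where does the product lie?

A: One convention comes ahead of any number. The setting, unless another is named: electronic energy, B3LYP-D3(BJ)/def2-SVP, the gas phase, with a barrier measured from the reactant at its lowest located minimum.

B: What does the dispersion term do to the barrier?

A: At B3LYP-D3(BJ)/def2-SVP, in electronic energy, the D3(BJ) dispersion term moves the barrier, counted from the reactant at its lowest located minimum, by 0.1 kcal/mol: the two values count as about the same.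

B: And going to M06-2X/6-31G(d)?

A: With B3LYP-D3(BJ)/def2-SVP as the reference, M06-2X/6-31G(d)//B3LYP-D3(BJ)/def2-SVP gives a barrier, counted from the reactant at its lowest located minimum, that is 12.0 kcal/mol higher, in electronic energy in the gas phase.

B: Now the barriers themselves, in the same order of levels.

A: Keeping the structures of the saddle point and of the minima on both sides as B3LYP-D3(BJ)/def2-SVP gave them, the barrier in electronic energy above the reactant at its lowest located minimum in the gas phase is 13.3 kcal/mol at B3LYP-D3(BJ)/def2-SVP, 13.4 kcal/mol at B3LYP/def2-SVP and 25.3 kcal/mol at M06-2X/6-31G(d).

B: That leaves the two ends of the path. Where does the product stand against the reactant?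

A: The calculation arrives at a reaction energy that comes to -16.7 kcal/mol between the reactant and the product, each at its lowest located minimum, in electronic energy at B3LYP-D3(BJ)/def2-SVP in the gas phase.

B: And the single points?

A: One of them gives a reaction energy that comes to -20.3 kcal/mol between the reactant and the product, each at its lowest located minimum, in electronic energy at B3LYP/def2-SVP//B3LYP-D3(BJ)/def2-SVP in the gas phase. The other gives a reaction energy that comes to -14.8 kcal/mol between the reactant and the product, each at its lowest located minimum, in electronic energy at M06-2X/6-31G(d)//B3LYP-D3(BJ)/def2-SVP in the gas phase.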